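`CC(=O)OC[C:8](=[CH2:1])[CH2:4][B-:6](F)(F)[N+:2](C)=[CH2:9]`

Six atoms make up the ring at the saddle point of this step: C1, C8, C4, B6, N2 and C9. How are they joined before anything changes? The reaction as drawn is `CC(=O)OC[C:8](=[CH2:1])[CH2:4][B-:6](F)(F)[N+:2](C)=[CH2:9]>>CC(=O)OC[C:8]([CH2:1][CH2:9][N:2](C)[B:6](F)F)=[CH2:4]`. As drawn, from left to right, this step is a transfer of the allyl group from boron to the imine carbon within the adduct of an allylborane with an imine, over a ring of six, giving an aminoborane.

What can be read from the drawing alone? In the reactant, C4 links C8 to B6, and B6 carries two fluorine atoms and a formal negative charge. B6 is bonded to N2, which carries a formal positive charge and a methyl group. C8 is double-bonded to C1, and N2 is double-bonded to C9. The ester group stands on a methylene attached to C8 and takes no part in the drawn bond changes. C1-C9 forms and C4-B6 breaks. C8-C4 rises to a double bond, while C1-C8 drops to a single bond, and N2-C9 drops to a single bond.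

The drawing gives no energies, so a sceptic has to ask. How high is the barrier? What figure does each other level give for it? And what does each give for the reaction energy?

The saddle point and the minima on both sides were optimised at B3LYP-D3(BJ)/def2-SVP, and every other level is a single point on those geometries. What follows is electronic energy at B3LYP-D3(BJ)/def2-SVP in the gas phase, with each barrier counted from the reactant at its lowest located minimum, wherever nothing else is named. The transition state computed for this step is a boat. The starting figure is a barrier that comes to 13.3 kcal/mol in electronic energy above the reactant at its lowest located minimum at B3LYP-D3(BJ)/def2-SVP in the gas phase. Can that figure stand alone? A first check yields a barrier that comes to 15.7 kcal/mol in electronic energy above the reactant at its lowest located minimum at B3LYP/def2-SVP//B3LYP-D3(BJ)/def2-SVP in the gas phase. A second check, with another basis set, yields a barrier that comes to 15.4 kcal/mol in electronic energy above the reactant at its lowest located minimum at B3LYP-D3(BJ)/def2-TZVP//B3LYP-D3(BJ)/def2-SVP in the gas phase. A third, with another functional, yields a barrier that comes to 18.2 kcal/mol in electronic energy above the reactant at its lowest located minimum at ωB97M-V/def2-TZVP//B3LYP-D3(BJ)/def2-SVP in the gas phase.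

What of the product, counted from the reactant? The starting figure here is a -23.3 kcal/mol reaction energy in electronic energy between the reactant and the product, each at its lowest located minimum at B3LYP-D3(BJ)/def2-SVP in the gas phase. The first check yields a -21.4 kcal/mol reaction energy in electronic energy between the reactant and the product, each at its lowest located minimum at B3LYP/def2-SVP//B3LYP-D3(BJ)/def2-SVP in the gas phase. The second yields a -21.9 kcal/mol reaction energy in electronic energy between the reactant and the product, each at its lowest located minimum at B3LYP-D3(BJ)/def2-TZVP//B3LYP-D3(BJ)/def2-SVP in the gas phase. The third yields a -23.3 kcal/mol reaction energy in electronic energy between the reactant and the product, each at its lowest located minimum at ωB97M-V/def2-TZVP//B3LYP-D3(BJ)/def2-SVP in the gas phase.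

Back to the barrier, then: how large is each difference from the level at which the geometries were found? Take the checks in their order. For the first, from B3LYP-D3(BJ)/def2-SVP to B3LYP/def2-SVP//B3LYP-D3(BJ)/def2-SVP the barrier, counted from the reactant at its lowest located minimum, rises by 2.4 kcal/mol; both barriers are in electronic energy in the gas phase. For the second, from B3LYP-D3(BJ)/def2-SVP to B3LYP-D3(BJ)/def2-TZVP//B3LYP-D3(BJ)/def2-SVP the barrier, counted from the reactant at its lowest located minimum, rises by 2.1 kcal/mol; both barriers are in electronic energy in the gas phase. For the third, from B3LYP-D3(BJ)/def2-SVP to ωB97M-V/def2-TZVP//B3LYP-D3(BJ)/def2-SVP the barrier, counted from the reactant at its lowest located minimum, rises by 4.9 kcal/mol; both barriers are in electronic energy in the gas phase.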